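The bonds to make and break are read from the reaction `COC(=O)[CH-:3][S@@+:9](C)[CH2:5][C:8](c1ccoc1)=[CH2:6]>>COC(=O)[C@@H:3]([CH2:6][C:8](c1ccoc1)=[CH2:5])[S:9]C`: C6-C3 forms, and C5-S9 breaks. The step drawn here, read from left to right, is a [2,3]-sigmatropic rearrangement of an allylic sulfonium or ammonium ylide. The reactant is an ylide, with a formal positive charge on S9 and a formal negative charge on C3, the two atoms being bonded to each other. S9 carries three carbons: C3, a methyl group and the methylene carbon C5. C3 carries one hydrogen and the methyl ester group. C5 is bonded to C8, and C8 carries a furan ring, attached through a ring carbon that has no bond to the ring oxygen, and a double bond to the terminal methylene carbon C6. The chain of atoms from C3 through S9, C5 and C8 ends at C6, and the new bond joins the two ends of that chain. The product is a neutral molecule with no formal charges. C3 carries four different groups: a hydrogen, the ester group, S9 with its methyl group, and C6. S9 is a thioether sulfur, bonded to C3 and to the methyl group. C6 is a methylene carbon between C3 and C8. C6-C8 drops to a single bond, and C8-C5 rises to a double bond. C5 is the terminal methylene carbon of the product. The drawing assigns a configuration at S9 in the reactant and at C3 in the product. A reaction energy is the difference between the reactant and the product, each at its lowest located minimum; the geometries come from B3LYP-D3(BJ)/def2-SVP and stay the same at both levels; all energies are electronic energies in the gas phase. This step's reaction energy reads -35.8 kcal/mol at B3LYP-D3(BJ)/def2-SVP and -30.9 kcal/mol at B3LYP-D3(BJ)/def2-TZVP; the shift is +4.9 kcal/mol. Within the class, over 43 counted steps, shifts run from +1.6 kcal/mol to +6.2 kcal/mol in eight cases of ten, with a median of +5.6 kcal/mol; this step, one of those counted, lies inside that span. Given a further step of the class, the reaction energy at B3LYP-D3(BJ)/def2-TZVP is estimated as the one at B3LYP-D3(BJ)/def2-SVP plus 5.6 kcal/mol; 4.0 kcal/mol is the margin (how far that span reaches from its median); it is the shift's spread that the margin measures: how near either level comes to the true value is another matter. For this step the rule yields -35.8 kcal/mol plus 5.6 kcal/mol, that is -30.2 kcal/mol; the value computed at B3LYP-D3(BJ)/def2-TZVP is -30.9 kcal/mol, 0.7 kcal/mol away, inside the margin.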